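Question: how far can the median barrier of a reaction class stand in for the barrier of one of its members, judged on the rearrangement `[H]/N=[C:5](/N)[O:1]/[N:7]=[N:8]/[H]>>[H]/N=[C:5](N)\[N+:7](=[N:8]/[H])[O-:1]`?

The answer starts from the two structures. The reactant `[H]/N=[C:5](/N)[O:1]/[N:7]=[N:8]/[H]` is an open chain. C5 carries an imine nitrogen with its hydrogen, an amino group, and the oxygen O1. O1 is bonded onward to N7, and N7 is drawn with a double bond to N8, which bears a hydrogen. In the product `[H]/N=[C:5](N)\[N+:7](=[N:8]/[H])[O-:1]` the carbon keeps its imine nitrogen and its amino group, but its third partner is now N7. O1 is still attached to N7 and to nothing else; it is drawn with a negative formal charge, and N7 with a positive one. One bond is made and one is given up: C5-N7 forms, and C5-O1 breaks. The carbon moves from the oxygen to the neighbouring nitrogen. C5, O1 and N7 are the atoms involved, so the reacting atoms form a ring of three atoms at the transition state.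

How high is the climb for this shift? For what comes next, the level is ωB97M-V/def2-TZVP//B3LYP-D3(BJ)/def2-SVP in the gas phase and the energies are given in electronic energy, unless something else is named; a barrier is counted from the minimum at the reactant end of the path. For this reaction the calculation finds a 56.1 kcal/mol barrier in electronic energy above the minimum at the reactant end of the path at ωB97M-V/def2-TZVP//B3LYP-D3(BJ)/def2-SVP in the gas phase. Where does the product end lie? The two ends of the path are separated by a reaction energy of 12.8 kcal/mol in electronic energy between the minima at the two ends of the path at ωB97M-V/def2-TZVP//B3LYP-D3(BJ)/def2-SVP in the gas phase.

Now the class to which the case belongs. What do the members share?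

The members of the class share this much: C5-N7 forms, C5-O1 breaks, and O1-N7 and N7-N8 change their bond order, from one reactant molecule, in the RGD1 data set, computed anew at B3LYP-D3(BJ)/def2-SVP. Nothing else is shared by rule. The numbers of the class are counted over the 32 reactions of this class from the RGD1 data set that we have computed anew, each with a path of our own that joins its two ends.

The anchor is a median barrier of the class of 52.5 kcal/mol in electronic energy above the minimum at the reactant end of the path. Toward the bottom of the distribution stands a 10th-percentile barrier of the class of 42.2 kcal/mol. The same set of reactions has a median reaction energy of the class of 21.4 kcal/mol in electronic energy.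

What does the card say for the present case when that case is taken out of the count? In the comparison, the class card's estimate of 52.5 kcal/mol for the barrier in electronic energy above the minimum at the reactant end of the path at ωB97M-V/def2-TZVP//B3LYP-D3(BJ)/def2-SVP in the gas phase, made without this reaction, came out 3.6 kcal/mol too low. How reliable is such an estimate over the set? The test by leaving out gives a mean absolute error of 7.2 kcal/mol for the card's own estimate of the barrier in electronic energy (the median of the other members), each member left out in turn, and for 28% of the members the left-out estimate lies within two kcal/mol of the calculated barrier.

The lengths at the saddle point can be treated in the same way. For the breaking bond the card has a median C5-O1 length of 1.76 Å at the transition states of the class, beside a 10th-percentile C5-O1 length of 1.65 Å. The optimised saddle point of this reaction has 1.81 Å for C5-N7 and 1.89 Å for C5-O1 at the transition state. For the breaking bond, the class card's estimate of 1.71 Å for C5-O1 at the transition state, made without this reaction, came out 0.18 Å too short. For the forming bond, the class card's estimate of 1.61 Å for C5-N7 at the transition state, made without this reaction, came out 0.20 Å too short. Which of the two bonds has come further at that point, and where on the path does it lie? Here bond orders are Wiberg bond orders in the IAO basis, at B3LYP-D3(BJ)/def2-SVP. By that measure, at the transition state, C5-N7 is less advanced than C5-O1, and the transition state is late.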